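Look at the reaction as drawn, and begin with what sits on and next to the reacting atoms: `C1COC([c:11]2[n:1][n:9][cH:7][n:4][n:6]2)O1.CO[C:10]#[CH:3]>>CO[C:10]1=[CH:3][C@@H:7]2[N:9]=[N:1][C@@:11]1(C1OCCO1)[N:6]=[N:4]2`. What do you see on the left? The azine is a ring of six atoms, four of them nitrogen. C11 carries a saturated ring of five atoms with two oxygens, joined through the carbon between those oxygens. C7 carries a hydrogen. Each of these carbons has two ring nitrogens as neighbours: N1 and N6 at C11, N9 and N4 at C7. And the alkyne? C10 bears the methoxy group, and C3 bears a hydrogen.

Which bonds must change? Two bonds form, C7-C3 and C11-C10. The carbon with the methoxy group therefore joins the carbon with the oxygen ring, and the two hydrogen-bearing carbons join each other. In the product, N9-N1 and N4-N6 are drawn as double bonds, C7-N9, C7-N4, N1-C11 and N6-C11 as single bonds, and C3-C10 as a double bond.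

As drawn, from left to right, this step is a Diels-Alder reaction of an azine with an alkyne.

The saddle point and the minima on both sides were optimised at B3LYP-D3(BJ)/def2-SVP, and every other level here is a single point on those geometries. So what are your questions? How high is the barrier at each level? How far does each number stand from the one at the geometry's own level?

Energies are given in electronic energy at B3LYP-D3(BJ)/def2-SVP in the gas phase and a barrier is counted from the separated molecules, unless something else is named. For the climb to the saddle point, the calculation gives a 9.9 kcal/mol barrier above the separated molecules, in electronic energy at B3LYP-D3(BJ)/def2-SVP in the gas phase. Now keep the structures and take a single point at the next level, and you have a 7.3 kcal/mol barrier above the separated molecules, in electronic energy at PBE0-D3(BJ)/def2-SVP//B3LYP-D3(BJ)/def2-SVP in the gas phase. What comes with a third level on the same structures? You get a 14.0 kcal/mol barrier above the separated molecules, in electronic energy at ωB97X-D/def2-SVP//B3LYP-D3(BJ)/def2-SVP in the gas phase. And when that level keeps its name and changes its basis set? The last single point yields an 18.1 kcal/mol barrier above the separated molecules, in electronic energy at ωB97X-D/def2-TZVP//B3LYP-D3(BJ)/def2-SVP in the gas phase.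

Now turn to the far end of the step, in the same order. The starting level has a reaction energy that comes to -48.6 kcal/mol between the separate, relaxed molecules of the two sides, in electronic energy at B3LYP-D3(BJ)/def2-SVP in the gas phase. The next one brings a reaction energy that comes to -57.6 kcal/mol between the separate, relaxed molecules of the two sides, in electronic energy at PBE0-D3(BJ)/def2-SVP//B3LYP-D3(BJ)/def2-SVP in the gas phase. The third level shows a reaction energy that comes to -51.2 kcal/mol between the separate, relaxed molecules of the two sides, in electronic energy at ωB97X-D/def2-SVP//B3LYP-D3(BJ)/def2-SVP in the gas phase. The last level yields a reaction energy that comes to -46.0 kcal/mol between the separate, relaxed molecules of the two sides, in electronic energy at ωB97X-D/def2-TZVP//B3LYP-D3(BJ)/def2-SVP in the gas phase.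

Back to the barrier, and to your second question: how large is each shift? Start with the level you met second.

Set against B3LYP-D3(BJ)/def2-SVP, PBE0-D3(BJ)/def2-SVP//B3LYP-D3(BJ)/def2-SVP lowers the barrier, counted from the separated molecules, by 2.6 kcal/mol; both barriers are in electronic energy in the gas phase.

What about the third level?

Set against B3LYP-D3(BJ)/def2-SVP, ωB97X-D/def2-SVP//B3LYP-D3(BJ)/def2-SVP raises the barrier, counted from the separated molecules, by 4.1 kcal/mol; both barriers are in electronic energy in the gas phase.

And the last one?

Set against B3LYP-D3(BJ)/def2-SVP, ωB97X-D/def2-TZVP//B3LYP-D3(BJ)/def2-SVP raises the barrier, counted from the separated molecules, by 8.2 kcal/mol; both barriers are in electronic energy in the gas phase.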